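Read this one as a swap of partners. At the reactant end of the path two small molecules stand as drawn, with every bond in its starting place: `C=[CH:6]C.C=[CH:9][NH2:4]>>C=[CH:9][C:6](=C)C.[NH3:4]`. On the left, `C=[CH:6]C` has three carbons in a row, and C6 is the middle one, carrying H6 and a methyl group. Next to it, `C=[CH:9][NH2:4]` has two carbons and a nitrogen, with the amino nitrogen N4 bonded to C9. On the right stand the diene `C=[CH:9][C:6](=C)C` and ammonia, `[NH3:4]`. Lay the two sides next to each other and do the bookkeeping. C6-C9 and H6-N4 form; C6-H6 and N4-C9 break. So H6 moves from C6 to N4, and C9 trades N4 for C6. The two carbon-carbon double bonds stand in the same places on both sides, and the methyl group stays on C6. The atoms C6, H6, N4 and C9 form a ring of four atoms at the transition state.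

A chemist planning such a swap has a short list of things to ask, and the answers come in the order the path runs. Where on the way does the transition state lie? The transition state comes at 35% of the stretch of the path in which the bonds change. For the bonds themselves, the bond orders are of Wiberg's kind, in the IAO basis and the charges are IAO charges. And how much of the bond change has been done at that point? The four forming and breaking bonds have made 53% of their change in bond order at the transition state, on average: by that measure (under 40% early, over 60% late) it is central; where it lies on the way, in per cent of the stretch, is another measure.

Now the energy: what follows is electronic energy at B3LYP-D3(BJ)/def2-SVP in the gas phase wherever nothing else is named, with each barrier counted from the complex of the two partners. How high is the climb? The climb comes out as a barrier of 81.8 kcal/mol in electronic energy above the complex of the two partners at B3LYP-D3(BJ)/def2-SVP in the gas phase. Beside it stands a barrier of 85.3 kcal/mol in electronic energy above the complex of the two partners at ωB97M-V/def2-TZVP//B3LYP-D3(BJ)/def2-SVP in the gas phase.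

With four bonds in play, a practical person wants the running order. Do they change together or one after the other? Along the path C6-H6 changes before C6-C9, and along the path N4-C9 lags behind C6-C9. Along the path C6-H6 and H6-N4 change together. For the whole step, along the path the bonds change in one stage.

Take H6 and the new bond C6-C9 next. At 51% of the stretch of the path in which the bonds change the electronic energy at B3LYP-D3(BJ)/def2-SVP in the gas phase is 75.2 kcal/mol above the complex of the two partners, with C6-C9 at 1.95 Å (bond order 0.63), H6-N4 at 1.04 Å (0.84), C6-H6 at 2.25 Å (0.03), N4-C9 at 1.54 Å (0.82). The bond to watch then is N4-C9, the one link between the nitrogen and the carbon chain. At 98% of that stretch the energy is 26.1 kcal/mol, with C6-C9 at 1.50 Å (bond order 1.05), H6-N4 at 1.03 Å (0.93), C6-H6 at 3.01 Å (0.00), N4-C9 at 2.04 Å (0.19). The point at 98% of that stretch is not the path's end: its energy stands 32.3 kcal/mol above the minimum at the product end of the path. The calculation gives a reaction energy in electronic energy between the minima at the two ends of the path at B3LYP-D3(BJ)/def2-SVP in the gas phase that comes to -6.2 kcal/mol.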